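Look at the reacting atoms in `F[C:5]F` and `C[C:7](C1CCC1)=[CH2:3]`, and ask what sits on each. C5 carries two fluorine atoms and nothing else, no hydrogen at all. On the alkene, C7 carries a methyl group and a cyclobutyl ring, while C3 is a plain methylene end with two hydrogens. You see at once that the two alkene carbons differ: one has two carbon groups on it, the other has none. The drawn product is `C[C@@:7]1(C2CCC2)[C:5](F)(F)[CH2:3]1`. As drawn, from left to right, this step is an addition of a singlet carbene to an alkene (cyclopropanation).

Read the bonds off the drawing. C5-C3 forms and C5-C7 forms, two new bonds that both end on C5. C3-C7 drops to a single bond. The product holds a three-membered ring, and the four-membered ring stays as drawn. C7 now bears four different groups. The fluorine atoms stay on C5, and the methyl group stays on C7.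

Two conventions come next, and you need them for everything below. Unless something else is named, barriers are counted from the complex of the two partners and given in electronic energy, in the gas phase, at B3LYP-D3(BJ)/def2-SVP. Also, by bond order is meant the Wiberg bond order in the IAO basis.

Now follow the path from the reactant end, and keep your eye on C5 and the two alkene carbons, C3 and C7. 2% into the stretch of the path in which the bonds change, the electronic energy at B3LYP-D3(BJ)/def2-SVP in the gas phase stands at 0.7 kcal/mol above the complex of the two partners; C5-C3 is 2.57 Å long (bond order 0.12), C5-C7 is 2.88 Å long (0.08). Where, then, does the transition state lie? The transition state lies at 36% of the stretch of the path in which the bonds change. How high is that saddle point? The calculation gives a barrier of 3.3 kcal/mol at B3LYP-D3(BJ)/def2-SVP in the gas phase, in electronic energy, above the complex of the two partners. Beside it stands a barrier of 8.6 kcal/mol at ωB97M-V/def2-TZVP//B3LYP-D3(BJ)/def2-SVP in the gas phase, in electronic energy, above the complex of the two partners. How far have the two forming bonds come at that saddle point? Early or late is judged here by the bond orders: on average the two forming bonds have come 36% of their way at the transition state (early under 40%, late over 60%), which makes it early; the place on the way, in per cent of the stretch, is a second measure. The path runs in one stage.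

Next, go on along the path and look once more at the atoms C3, C5 and C7, where C5-C3 and C5-C7 are the bonds to read. 99% into the stretch of the path in which the bonds change, the electronic energy at B3LYP-D3(BJ)/def2-SVP in the gas phase stands at 27.2 kcal/mol below the complex of the two partners; C5-C3 is 1.47 Å long (bond order 1.00), C5-C7 is 1.74 Å long (0.81). The path goes on beyond the point at 99% of that stretch: the energy there is still 22.7 kcal/mol above the minimum at the product end of the path. The whole step comes to a reaction energy of -49.9 kcal/mol at B3LYP-D3(BJ)/def2-SVP in the gas phase, in electronic energy, between the minima at the two ends of the path.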